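`C/[CH:2]=[CH:1]/[CH:8]=[CH:7]/C#N.C[C:9]#[C:4]C#N>>C[C@H:2]1[CH:1]=[CH:8][C@@H:7](C#N)[C:4](C#N)=[C:9]1C`

`CO/[CH:7]=[CH:8]/[CH:1]=[CH:2]/C.C[C:9]#[C:4]C#N>>CO[C@H:7]1[CH:8]=[CH:1][C@@H:2](C)[C:9](C)=[C:4]1C#N`

Read from left to right, both reactions drawn here are of one class: each is a Diels-Alder reaction with an alkyne as the dienophile.

The single change between the two structures stands on C7 of the diene: the cyano member carries a cyano group there, and the methoxy member carries a methoxy group, bound through its oxygen. Each diene is an open chain of four carbons, C2, C1, C8 and C7, with the double bonds C2-C1 and C8-C7 joined by the single bond C1-C8, and with a methyl group on C2. The partner in both members is the same alkyne, a triple bond C9-C4 with a methyl group on C9 and a cyano group on C4. In both reactions two bonds form, C2-C9 and C7-C4, and the drawing shows no bond breaking outright. C2-C1 drops to a single bond, C8-C7 drops to a single bond, C1-C8 rises to a double bond, and the triple bond C9-C4 becomes a double bond. The varied group sits directly on C7, an atom that gains a bond, and the new partner of C7 is C4, which bears the cyano group of the alkyne. Each product is a six-membered carbon ring of C2, C1, C8, C7, C4 and C9, with stereocentres drawn at C2 and C7.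

Either member's barrier starts from the separated molecules; the numbers compared are electronic energies in the gas phase; one set of geometries, from B3LYP-D3(BJ)/def2-SVP, serves both levels; no lower barrier is named where the two lie within 1.0 kcal/mol.

The barriers at B3LYP/def2-SVP are 32.6 kcal/mol for the cyano member and 26.4 kcal/mol for the methoxy member; the methoxy member's is the lower by 6.2 kcal/mol.

At B3LYP-D3(BJ)/def2-SVP the barrier is 21.9 kcal/mol for the cyano member and 15.4 kcal/mol for the methoxy member, a gap of 6.5 kcal/mol with the methoxy member as the lower.

The cyano member's barrier moves by -10.7 kcal/mol from B3LYP/def2-SVP to B3LYP-D3(BJ)/def2-SVP, the methoxy member's by -11.0 kcal/mol: the gap (the methoxy member's barrier less the cyano member's) goes from -6.2 kcal/mol to -6.5 kcal/mol and so moves by 0.3 kcal/mol.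

With 215 pairs of 239 reactions of this class counted, barriers move by 8.9 kcal/mol in the median, gaps by 0.4 kcal/mol, each taken without its sign; in eight of ten pairs the gap moves by 1.2 kcal/mol at most; of the 133 pairs whose gap is called at B3LYP/def2-SVP, the order at B3LYP-D3(BJ)/def2-SVP is the same in 114, the reverse in none and too close to call in 19; this pair is among those counted.

Turning to a further pair of the class, take the gap at B3LYP/def2-SVP as the estimate of the gap at B3LYP-D3(BJ)/def2-SVP, usually to within 1.2 kcal/mol; a barrier by itself moves by 8.9 kcal/mol in the median, at least twice as far as a gap (0.4 kcal/mol); the 1.2 kcal/mol comes from the spread of the gaps' moves and says nothing of the error of either level.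

The gap of this pair moves by 0.3 kcal/mol, which lies within the 1.2 kcal/mol that covers eight cases of ten; the pair's order holds: the methoxy member has the lower barrier at B3LYP/def2-SVP and at B3LYP-D3(BJ)/def2-SVP.

How often such an estimate holds was counted on some computed cases of the class; for further cases it may hold less often.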